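Look at the board with me, class: `CC/[N:1]=[C:7](\C)[N:8](C1CC1)[C:2](C)=O>>CC[N:1](/[C:7](C)=[N:8]/C1CC1)[C:2](C)=O`. What does someone who sees only these structures think of first? The forecaster pictured the lone pair on N1 attacking C2 while the bond from C2 to N8 loosened.

You can read the drawing for yourself. On the left, C2 is the acetyl carbon on N8, N8 also bears the cyclopropyl group, and N1 carries the ethyl group and a double bond to C7. On the right, the acetyl group stands on N1, and the double bond from C7 runs to N8. C7 keeps its methyl group on both sides. So C2-N1 forms, C2-N8 breaks, N8-C7 rises to a double bond and C7-N1 drops to a single bond. The step drawn here, read from left to right, is a 1,3-shift of an acyl group between the two nitrogens of an amidine.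

What would the saddle point look like? The forecaster pictured a cyclic arrangement of N1, C7, N8 and C2, with C2 roughly tetrahedral and partly bonded to both nitrogens. How high should it lie? The forecaster reasoned that such a cycle would carry an angle penalty. It thought that the intramolecular nucleophile and the stabilized tetrahedral carbon would work against that cost. Where on the path should the saddle point stand? The forecaster argued that the two ends were the same kind of molecule with the substituents on the two nitrogens exchanged. From that it expected a step close to thermoneutral and a central saddle point. The forecaster expected C2-N1 to be the longer of the two partial bonds, since the reactant-side bond should be the stronger at the saddle point. Both distances should lie between a full bond and a mere contact.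

You now have three things to ask of the calculation: the two distances, the place on the path and the height.

What happens to the bond that breaks? In the optimised structures you find C2-N8 measuring 1.42 Å at the reactant end of the path, and then C2-N8 measuring 1.67 Å at the transition state. The forecast of 1.80 Å for C2-N8 was 0.13 Å too long, which counts as a hit.

And the bond that forms? The saddle point shows C2-N1 measuring 1.77 Å. Turning to this distance, the forecast of 1.88 Å for C2-N1 was 0.11 Å too long, which counts as a hit. The path closes with C2-N1 measuring 1.40 Å at the product end of the path. Now set the two partial bonds side by side: C2-N1 at the transition state, 1.77 Å, is longer than C2-N8, 1.67 Å.

Distances are one gauge, and electrons give you another. The charges are IAO charges and the bond orders are of Wiberg's kind, in the IAO basis, at B3LYP-D3(BJ)/def2-SVP. Take each atom beside itself. The calculation pairs N1 with a charge of -0.33 e at the reactant end of the path with N1 with a charge of -0.26 e at the transition state. At the acetyl carbon you read C2 with a charge of 0.44 e at the reactant end of the path beside C2 with a charge of 0.45 e at the transition state. The nitrogen on the other side of the shift has N8 with a charge of -0.20 e at the reactant end of the path and N8 with a charge of -0.22 e at the transition state.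

How far have the bonds come? The saddle point has a C2-N1 bond order of 0.54 and a C2-N8 bond order of 0.64. Inside the amidine frame you see an N8-C7 bond order of 1.39 and a C7-N1 bond order of 1.43. As shares of the whole change, C2-N1 has made 47% of its change in bond order, and C2-N8 has made 41% of its change in bond order. On average the two forming and breaking bonds stand at 44% of their change in bond order. The pair carries a synchronicity of 0.93 at the transition state.

Where does the saddle point stand on the path? The blind forecast that the transition state would be central holds: the transition state is central.

One question is left: how high is the climb? Barriers are counted from the minimum at the reactant end of the path; unless something else is named they are given in electronic energy with zero-point energy, in the gas phase, at ωB97M-V/def2-TZVP//B3LYP-D3(BJ)/def2-SVP. What does a surrounding medium do to it? Going from the gas phase to the SMD (solvation model based on density) continuum model of acetonitrile at B3LYP-D3(BJ)/def2-SVP, in electronic energy, lowers the barrier, counted from the reactant at its lowest located minimum, by 2.4 kcal/mol. A second continuum stands next to it: going from the gas phase to the SMD (solvation model based on density) continuum model of toluene at B3LYP-D3(BJ)/def2-SVP, in electronic energy, lowers the barrier, counted from the reactant at its lowest located minimum, by 1.6 kcal/mol. Then comes the height itself: keeping the structures of the saddle point and of the minima on both sides as B3LYP-D3(BJ)/def2-SVP gave them, the barrier in electronic energy with zero-point energy above the minimum at the reactant end of the path in the gas phase is 25.4 kcal/mol at B3LYP-D3(BJ)/def2-SVP, 26.5 kcal/mol at B3LYP-D3(BJ)/6-31G(d), 25.9 kcal/mol at B3LYP-D3(BJ)/def2-TZVP, 24.0 kcal/mol at PBE0-D3(BJ)/def2-TZVP and 27.5 kcal/mol at ωB97M-V/def2-TZVP. The blind forecast of 29.0 kcal/mol for the barrier in electronic energy with zero-point energy above the minimum at the reactant end of the path at ωB97M-V/def2-TZVP//B3LYP-D3(BJ)/def2-SVP in the gas phase was 1.5 kcal/mol too high, which counts as a hit.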